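`[CH:4]#[N+:8][NH-:5].C1C[CH:6]=[C:1](C2OCCO2)C1`

Note to self, for later. The ring to keep in view is the one the reacting atoms form at the saddle point, five atoms in all, C4, N8, N5, C6 and C1, in this step: `[CH:4]#[N+:8][NH-:5].C1C[CH:6]=[C:1](C2OCCO2)C1>>C1C[C@H:6]2[NH:5][N:8]=[CH:4][C@@:1]2(C2OCCO2)C1`. On the left, `[CH:4]#[N+:8][NH-:5]` is a short chain with C4 at one end, N8 in the middle with a formal plus charge, and N5 at the other end with a formal minus charge and a hydrogen. Its partner `[CH:6]1=[C:1](C2OCCO2)CCC1` is a five-membered carbon ring with a double bond between C1 and C6, and C1 also carries a second five-membered ring that holds two oxygens. Two bonds form: C4-C1 and N5-C6. C1-C6 drops to a single bond. C4-N8 is drawn triple on the left and double on the right. The step drawn here, read from left to right, is a 1,3-dipolar cycloaddition of a nitrile imine to an alkene.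

The geometries come from B3LYP-D3(BJ)/def2-SVP: the saddle point and the minima on both sides were optimised there, and every other level below is a single point on those geometries. What does going to each of those levels do to the barrier? How high is the barrier at each one? And what does each level give for the reaction energy?

What follows is electronic energy at B3LYP-D3(BJ)/def2-SVP in the gas phase, with each barrier counted from the separated molecules, wherever nothing else is named.

Shifts now. The opening single point keeps the basis set of the geometry's own level, and here with B3LYP-D3(BJ)/def2-SVP as the reference, PBE0-D3(BJ)/def2-SVP//B3LYP-D3(BJ)/def2-SVP moves the barrier, counted from the separated molecules, by no more than 0.3 kcal/mol, in electronic energy in the gas phase: the two values count as about the same. Next comes a pair of levels that share a functional and differ in basis set; for the first of the pair, with B3LYP-D3(BJ)/def2-SVP as the reference, M06-2X/6-31G(d)//B3LYP-D3(BJ)/def2-SVP moves the barrier, counted from the separated molecules, by no more than 0.8 kcal/mol, in electronic energy in the gas phase: the two values count as about the same. For its second member, with B3LYP-D3(BJ)/def2-SVP as the reference, M06-2X/6-311+G(d,p)//B3LYP-D3(BJ)/def2-SVP gives a barrier, counted from the separated molecules, that is 1.8 kcal/mol higher, in electronic energy in the gas phase. The closing pair also shares a functional, and for its first member with B3LYP-D3(BJ)/def2-SVP as the reference, ωB97X-D/6-311+G(d,p)//B3LYP-D3(BJ)/def2-SVP gives a barrier, counted from the separated molecules, that is 3.3 kcal/mol higher, in electronic energy in the gas phase. For the second member of that pair, with B3LYP-D3(BJ)/def2-SVP as the reference, ωB97X-D/def2-TZVP//B3LYP-D3(BJ)/def2-SVP gives a barrier, counted from the separated molecules, that is 5.8 kcal/mol higher, in electronic energy in the gas phase.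

Now the barriers themselves, in the same order. The starting point is a 3.1 kcal/mol barrier above the separated molecules, in electronic energy at B3LYP-D3(BJ)/def2-SVP in the gas phase. The opening single point has a 2.8 kcal/mol barrier above the separated molecules, in electronic energy at PBE0-D3(BJ)/def2-SVP//B3LYP-D3(BJ)/def2-SVP in the gas phase. The next pair begins with a 3.9 kcal/mol barrier above the separated molecules, in electronic energy at M06-2X/6-31G(d)//B3LYP-D3(BJ)/def2-SVP in the gas phase. Its partner level has a 4.9 kcal/mol barrier above the separated molecules, in electronic energy at M06-2X/6-311+G(d,p)//B3LYP-D3(BJ)/def2-SVP in the gas phase. The closing pair begins with a 6.4 kcal/mol barrier above the separated molecules, in electronic energy at ωB97X-D/6-311+G(d,p)//B3LYP-D3(BJ)/def2-SVP in the gas phase. Its partner level has an 8.9 kcal/mol barrier above the separated molecules, in electronic energy at ωB97X-D/def2-TZVP//B3LYP-D3(BJ)/def2-SVP in the gas phase.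

Then the step as a whole, from the two reactants to the bicyclic product, in the same order again. The calculation starts with a reaction energy that comes to -66.1 kcal/mol between the separate, relaxed molecules of the two sides, in electronic energy at B3LYP-D3(BJ)/def2-SVP in the gas phase. The opening single point has a reaction energy that comes to -75.1 kcal/mol between the separate, relaxed molecules of the two sides, in electronic energy at PBE0-D3(BJ)/def2-SVP//B3LYP-D3(BJ)/def2-SVP in the gas phase. The next pair has a reaction energy that comes to -74.9 kcal/mol between the separate, relaxed molecules of the two sides, in electronic energy at M06-2X/6-31G(d)//B3LYP-D3(BJ)/def2-SVP in the gas phase. Its partner level has a reaction energy that comes to -70.9 kcal/mol between the separate, relaxed molecules of the two sides, in electronic energy at M06-2X/6-311+G(d,p)//B3LYP-D3(BJ)/def2-SVP in the gas phase. The closing pair opens with a reaction energy that comes to -70.5 kcal/mol between the separate, relaxed molecules of the two sides, in electronic energy at ωB97X-D/6-311+G(d,p)//B3LYP-D3(BJ)/def2-SVP in the gas phase. Its partner level has a reaction energy that comes to -67.3 kcal/mol between the separate, relaxed molecules of the two sides, in electronic energy at ωB97X-D/def2-TZVP//B3LYP-D3(BJ)/def2-SVP in the gas phase.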